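A: We stand at the reactant end of the path, and the step as drawn is `Cc1ccc([C:5]#[N+:7][N-:6]/[CH:4]=[CH:1]/C)cc1>>Cc1ccc([C:5]2=[N:7][N:6]=[CH:4][C@H:1]2C)cc1`. The step drawn here, read from left to right, is a 1,5-electrocyclisation of an N-vinyl nitrile imine.

B: Walk me through the reactant. Which atoms carry what?

A: C5 carries the tolyl ring and stands in a triple bond to N7. N7 bears the formal plus charge, N6 the formal minus charge. N6 is joined to N7 and to C4, and C4 is doubly bonded to C1, which carries the methyl group.

B: And on the right?

A: The drawing on the right has a five-membered ring, with the tolyl ring and the methyl group as substituents. Its atoms in order round the ring are C5, N7, N6, C4 and C1.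

B: Which bonds change?

A: C5-C1 forms, and that closes the ring. C4-C1 drops to a single bond. N6-C4 rises to a double bond. C5-N7 is drawn triple on the left and double on the right.

B: What does C1 hold in the ring?

A: C1 holds a hydrogen, the methyl group, C4 and C5, and C5 holds the tolyl ring, N7 and C1.

B: Now the path. What are the terms for its numbers?

A: Here the level is B3LYP-D3(BJ)/def2-SVP in the gas phase, energies are told in electronic energy and a barrier is measured from the minimum at the reactant end of the path, save where something else is named. Also, by bond order is meant the Wiberg bond order in the IAO basis, by charge the IAO charge.

B: Where does the transition state lie?

A: The transition state is reached at 34% of the stretch of the path in which the bonds change.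

B: How high is that saddle point?

A: The calculation has a barrier that comes to 17.0 kcal/mol above the minimum at the reactant end of the path, in electronic energy at B3LYP-D3(BJ)/def2-SVP in the gas phase. Beside it stands a barrier that comes to 12.6 kcal/mol above the minimum at the reactant end of the path, in electronic energy at ωB97M-V/def2-TZVP//B3LYP-D3(BJ)/def2-SVP in the gas phase.

B: How far has the forming bond C5-C1 come at that point?

A: At the transition state the forming bond stands at 28% of its change in bond order; under 40% counts as early and over 60% as late, so it is early; the per cent of the stretch measures something else, the place on the way. The path runs in one stage.

B: Where has C5-C1 made half of its change?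

A: C5-C1 has made half of its change by 50% of the stretch of the path in which the bonds change. Look at C5-C1 there: at 50% of the stretch of the path in which the bonds change, the electronic energy at B3LYP-D3(BJ)/def2-SVP in the gas phase is 14.5 kcal/mol above the minimum at the reactant end of the path, with C5-C1 at 2.21 Å (bond order 0.52).

B: What do C5 and C1 show further on?

A: At 96% of that stretch the energy is -11.7 kcal/mol, with C5-C1 at 1.66 Å (bond order 0.93). From the point at 96% of that stretch the energy has 24.7 kcal/mol yet to fall to the minimum at the product end of the path. The step as a whole has a reaction energy that comes to -36.4 kcal/mol between the minima at the two ends of the path, in electronic energy at B3LYP-D3(BJ)/def2-SVP in the gas phase. With the geometries unchanged, a better level, ωB97M-V/def2-TZVP, gives this step a reaction energy of -49.1 kcal/mol.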